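In `C[C:2](=[O:3])/[C:1](N)=[C:9](/C)O` the carbonyl carbon C2 bears a methyl group and O3, and its third neighbour is C1. C1 carries an amino group and is doubly bonded to C9, while C9 carries a hydroxyl group and a methyl group. The amino group and the hydroxyl group stand on the two carbons of one double bond, and that double bond stands next to the carbonyl group at C2. The other reactant, `[H][H]`, supplies Ha and Hb.

Channel 1 is drawn as `C/C(O)=C(\N)[C:2](C)=[O:3].[H][H]>>C/C(O)=C(\N)[CH:2](C)[OH:3]`. Here C2-Hb and O3-Ha form, Ha-Hb breaks and C2-O3 drops to a single bond. Channel 2 is drawn as `C[C:2](=[O:3])/[C:1](N)=[C:9](/C)O.[H][H]>>C/[C:2]([OH:3])=[C:1](\N)[CH:9](C)O`. Here C9-Hb and O3-Ha form, Ha-Hb breaks, C2-O3 and C9-C1 drop to single bonds, and C1-C2 rises to a double bond. The two channels part over the carbon that receives Hb: C2 in channel 1, C9 in channel 2. The reacting atoms form a ring of four atoms at the transition state of channel 1 and a ring of six atoms at that of channel 2. Both product sides are drawn as `C/C(O)=C(\N)C(C)O`.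

The forecaster pictured Ha going to O3 as a proton and Hb going to carbon as a hydride-like atom. From these structures the forecaster reasoned that the ring of four atoms would be high in energy. It expected Ha-Hb to break nearly side-on to the carbonyl there. It thought that the amino and enol substituents would donate into the carbonyl and make C2 a poor hydride acceptor, though it was mistaken about the amino group, whose lone pair can reach C9 but not the carbonyl. The forecaster reasoned that the ring of six atoms would carry no such penalty, and that the electron flow would run through the conjugated system. The forecaster also reasoned that the amino-bearing carbon would stabilise the developing enol oxygen on C2. It thought that the hydroxyl group on C9 would reduce the electrophilicity of that carbon somewhat. The forecaster judged that ring size would outweigh this. The forecaster expected that channel 2 would have the lower barrier, and it guessed a definite gap between the two channels.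

What follows is electronic energy at B3LYP-D3/TZVP in the gas phase wherever nothing else is named, with each barrier counted from the separate reactants, each as the data set optimised it on its own.

The energies are the RGD1 data set's own, at B3LYP-D3/TZVP; the set assigned each saddle point to its reaction with a trained classifier and reports no path followed from any of them at a DFT level; bond orders and charges are ours, at B3LYP-D3(BJ)/def2-SVP on the data set's geometries.

Turning to the two barriers: the blind forecast that channel 2 would have the lower barrier holds: the barrier in electronic energy at B3LYP-D3/TZVP in the gas phase (above the separate reactants, each as the data set optimised it on its own) on channel 2, 46.9 kcal/mol, is lower than that on channel 1, 67.7 kcal/mol. The blind forecast of 12.0 kcal/mol for the gap by which channel 2 would lie below the other, both barriers taken in electronic energy at B3LYP-D3/TZVP in the gas phase (above the separate reactants, each as the data set optimised it on its own), came out 8.8 kcal/mol too small. In the calculation, channel 2 has the lower barrier of the two channels told here: the barrier in electronic energy at B3LYP-D3/TZVP in the gas phase (above the separate reactants, each as the data set optimised it on its own) of channel 2 lies 20.8 kcal/mol below that of channel 1. On the energy of the overall change: the reaction energy in electronic energy at B3LYP-D3/TZVP in the gas phase (between the molecules of the two sides, each as the data set optimised it on its own) on channel 1, -4.2 kcal/mol, and that on channel 2, -4.9 kcal/mol, are about the same.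

What do the two saddle points look like? The ring of four atoms in channel 1 shows 1.69 Å for C2-Hb and 1.24 Å for O3-Ha and 1.08 Å for Ha-Hb at the transition state of channel 1. The ring of six atoms in channel 2 shows 1.69 Å for C9-Hb and 1.32 Å for O3-Ha and 0.94 Å for Ha-Hb at the transition state of channel 2. How far each bond has changed is expressed through bond orders: the bond orders are of Wiberg's kind, in the IAO basis, at B3LYP-D3(BJ)/def2-SVP on the data set's geometries. Setting the two saddle points side by side, the mean share of their change in bond order that the three forming and breaking bonds have made at the transition state of channel 1, 48%, and that at the transition state of channel 2, 43%, are about the same. The transition state is central in both channels. On synchronicity, the synchronicity at the transition state of channel 2, 0.88, is larger than that at the transition state of channel 1, 0.79. Within channel 1, Ha-Hb is further along than C2-Hb at the transition state of channel 1, and Ha-Hb is further along than O3-Ha at the transition state of channel 1. Inside channel 2, Ha-Hb and O3-Ha are about equally far along at the transition state of channel 2.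

Does the Ha-Hb distance at the transition state go along with the barrier here?

In this pair the lower barrier in electronic energy at B3LYP-D3/TZVP in the gas phase goes with the shorter Ha-Hb distance at the transition state.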